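`C[C:1]#[CH:7].C[C:3](N)=[O:9]`

Let me start with the ring. At the saddle point the reacting atoms C1, C7, C3 and O9 form a ring of four atoms. I read this straight off the labelled reaction, `C[C:1]#[CH:7].C[C:3](N)=[O:9]>>C[C:1]1=[CH:7][C@:3](C)(N)[O:9]1`.

Who brings what? The alkyne `C[C:1]#[CH:7]` brings C1 and C7. C1 carries a methyl group, C7 a hydrogen. The amide `C[C:3](N)=[O:9]` brings C3 and O9. C3 carries a methyl group and an amino group.

Now the bonds. C3-C7 forms. O9-C1 forms. That makes two new bonds. C3-O9 drops to a single bond. C1-C7 is a triple bond in the alkyne and is drawn double in `C[C:1]1=[CH:7][C@:3](C)(N)[O:9]1`. I check the connections: C1 to C7, C7 to C3, C3 to O9, O9 back to C1. The loop is closed, and the drawn product holds a four-membered ring with one oxygen in it. C3 ends up with four different neighbours, a stereocentre as drawn. Good. The step is settled.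

Next I need an energy, and an energy needs a convention. I fix it now: unless something else is named, an energy here is an electronic energy at B3LYP-D3(BJ)/def2-SVP in the gas phase, and a barrier is counted from the separated molecules. The saddle point and the minima on both sides were optimised at B3LYP-D3(BJ)/def2-SVP. Every other level is a single point on those geometries.

How high is the barrier at the geometry's own level? The saddle point stands at a 46.5 kcal/mol barrier in electronic energy above the separated molecules at B3LYP-D3(BJ)/def2-SVP in the gas phase.

What do the other levels give? I take them in order of name. Without the dispersion term, the calculation finds a 51.1 kcal/mol barrier in electronic energy above the separated molecules at B3LYP/def2-SVP//B3LYP-D3(BJ)/def2-SVP in the gas phase. The next level yields a 50.9 kcal/mol barrier in electronic energy above the separated molecules at M06-2X/def2-TZVP//B3LYP-D3(BJ)/def2-SVP in the gas phase. The remaining level comes out with a 48.4 kcal/mol barrier in electronic energy above the separated molecules at ωB97M-V/def2-TZVP//B3LYP-D3(BJ)/def2-SVP in the gas phase.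

Four levels, four numbers for one saddle point. How does each stand against the geometry's own level? Same order again. For the dispersion-free level, in electronic energy in the gas phase, the change from B3LYP-D3(BJ)/def2-SVP to B3LYP/def2-SVP//B3LYP-D3(BJ)/def2-SVP raises the barrier, counted from the separated molecules, by 4.6 kcal/mol. Then, in electronic energy in the gas phase, the change from B3LYP-D3(BJ)/def2-SVP to M06-2X/def2-TZVP//B3LYP-D3(BJ)/def2-SVP raises the barrier, counted from the separated molecules, by 4.4 kcal/mol. To finish, in electronic energy in the gas phase, the change from B3LYP-D3(BJ)/def2-SVP to ωB97M-V/def2-TZVP//B3LYP-D3(BJ)/def2-SVP raises the barrier, counted from the separated molecules, by 1.9 kcal/mol.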